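How far can the median of a class stand in for one reaction that belongs to it? Let us try it on a case we can draw. The reactant is `C[O:1][CH:7](N)/[C:2](N)=[N:3]/O`, the product `C[O:1][C:2]1(N)[N:3](O)[CH:7]1N`. We read the drawings. In the reactant the methoxy oxygen O1 sits on C7, the carbon that also carries an amino group and a hydrogen. C7 is joined to C2, and C2 is doubly bonded to N3, which carries a hydroxyl group. In the product O1 sits on C2, and C2, N3 and C7 make a ring of three atoms. So C7-O1 breaks, C2-O1 forms and C7-N3 forms, while C2-N3 drops to a single bond. At the transition state the reacting atoms O1, C7, C2 and N3 form a ring of four atoms.

What puts this reaction in one group with others, and how many others do we count?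

The members of the class share this much: C7-N3 and C2-O1 form, C7-O1 breaks, and C2-N3 changes its bond order, from one reactant molecule, in the RGD1 data set, computed anew at B3LYP-D3(BJ)/def2-SVP. Nothing else is shared by rule. The numbers of the class are counted over 47 of the reactions of this class from the RGD1 data set that we have computed anew, each with a path of our own that joins its two ends.

Before we write an energy on the board, the convention: unless something else is named, an energy here is an electronic energy at ωB97M-V/def2-TZVP on geometries from B3LYP-D3(BJ)/def2-SVP in the gas phase, and a barrier is counted from the minimum at the reactant end of the path. Our anchor is then a median barrier of the class of 63.2 kcal/mol in electronic energy above the minimum at the reactant end of the path. Toward the upper end of the spread we find a 90th-percentile barrier of the class of 82.3 kcal/mol.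

What does the card say for our reaction when our reaction is taken out of the count? Here the class card's estimate of 64.1 kcal/mol for the barrier in electronic energy above the minimum at the reactant end of the path at ωB97M-V/def2-TZVP//B3LYP-D3(BJ)/def2-SVP in the gas phase, made without this reaction, came out 0.9 kcal/mol too high. How good is such an estimate across the count? Leaving each member left out in turn, we get a mean absolute error of 12.3 kcal/mol for the card's own estimate of the barrier in electronic energy (the median of the other members), each member left out in turn, and for 2% of the members the left-out estimate lies within two kcal/mol of the calculated barrier.

Now the case itself. For the climb the calculation gives a 63.2 kcal/mol barrier in electronic energy above the minimum at the reactant end of the path at ωB97M-V/def2-TZVP//B3LYP-D3(BJ)/def2-SVP in the gas phase. Across the whole path we have a reaction energy of 28.4 kcal/mol in electronic energy between the minima at the two ends of the path at ωB97M-V/def2-TZVP//B3LYP-D3(BJ)/def2-SVP in the gas phase.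

Then the lengths. Where do the transition states of the class place the two bonds at C7? For the closing bond the count has a 10th-percentile C7-N3 length of 1.50 Å at the transition states of the class. For the breaking bond it runs between a 10th-percentile C7-O1 length of 1.67 Å and a 90th-percentile C7-O1 length of 2.28 Å.

And the card's estimates for our three bonds? For the ring closure, the class card's estimate of 2.18 Å for C7-N3 at the transition state, made without this reaction, came out 0.05 Å too short. For the arriving oxygen, the class card's estimate of 1.72 Å for C2-O1 at the transition state, made without this reaction, came out 0.14 Å too long. For the departing oxygen, the class card's estimate of 2.17 Å for C7-O1 at the transition state, made without this reaction, came out 0.21 Å too short. The optimised saddle point itself has C7-N3 at 2.23 Å and C2-O1 at 1.58 Å and C7-O1 at 2.38 Å at the transition state. Oxygen is held between two carbons there, and C7-O1 at the transition state, 2.38 Å, is longer than C2-O1, 1.58 Å.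

How far has each bond come at that point? To speak of progress we need a measure: the bond orders are of Wiberg's kind, in the IAO basis, at B3LYP-D3(BJ)/def2-SVP. By that measure at the transition state, C7-O1 is further along than C2-O1, and at the transition state, C2-O1 is further along than C7-N3. As for its place along the path, the transition state is central.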